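Reading the groups straight off the drawing, `C/[N:2]=[C:6](\C1CC1)[N-:1][N+:9]#[C:4]c1ccc(Cl)cc1>>C[n:2]1[c:6](C2CC2)[n:1][n:9][c:4]1-c1ccc(Cl)cc1`: N2 carries a methyl group and is double-bonded to C6. C6 also carries the cyclopropyl ring and is bonded to N1. N1 has the formal negative charge and is bonded to N9, which has the formal positive charge and is triple-bonded to C4. C4 carries the para-chlorophenyl ring. So the two ends of the chain are N2, with its methyl group, and C4, with its aryl group.

Only one new bond is drawn: C4-N2 forms, and the chain closes. The ring in the product has five atoms, three of them nitrogen, and the formal charges are gone. In a Kekulé drawing of the product, C6-N2 drops to a single bond and N1-C6 rises to a double bond, while C4-N9, triple on the left, is double on the right. The methyl group ends up on a ring nitrogen, and the cyclopropyl and aryl groups on the two ring carbons.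

As drawn, from left to right, this step is a ring closure of an N-imidoyl nitrile imine to a 4H-1,2,4-triazole.

Open points: how high is the saddle point over the reactant, how much does that number depend on the kind of energy quoted, and where does the product lie relative to the reactant?

Convention for these notes: the setting, unless another is named: electronic energy, ωB97M-V/def2-TZVP//B3LYP-D3(BJ)/def2-SVP, the gas phase, with a barrier measured from the reactant at its lowest located minimum. On that footing the saddle point sits at a barrier of 3.7 kcal/mol above the reactant at its lowest located minimum, in electronic energy at ωB97M-V/def2-TZVP//B3LYP-D3(BJ)/def2-SVP in the gas phase.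

Note to self: every number below belongs to this one saddle point, and only the kind of energy changes. Next on the ladder comes a barrier of 3.3 kcal/mol above the reactant at its lowest located minimum, in electronic energy with zero-point energy at ωB97M-V/def2-TZVP//B3LYP-D3(BJ)/def2-SVP in the gas phase. After that comes a barrier of 2.8 kcal/mol above the reactant at its lowest located minimum, in enthalpy at ωB97M-V/def2-TZVP//B3LYP-D3(BJ)/def2-SVP in the gas phase. Free energy enters with a barrier of 4.3 kcal/mol above the reactant at its lowest located minimum, in free energy (harmonic, 1 atm) at ωB97M-V/def2-TZVP//B3LYP-D3(BJ)/def2-SVP in the gas phase. Swapping the treatment of the low modes gives a barrier of 4.0 kcal/mol above the reactant at its lowest located minimum, in free energy (low modes after Grimme, 1 atm) at ωB97M-V/def2-TZVP//B3LYP-D3(BJ)/def2-SVP in the gas phase.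

One more choice remains. The standard state of a free energy for dissolved species is the reference condition of a fixed concentration of each species, where a gas-phase value is usually tied to a fixed pressure. On the concentration convention, the harmonic treatment gives a barrier of 4.3 kcal/mol above the reactant at its lowest located minimum, in free energy (harmonic, 1 M) at ωB97M-V/def2-TZVP//B3LYP-D3(BJ)/def2-SVP in the gas phase. The low-mode treatment gives a barrier of 4.0 kcal/mol above the reactant at its lowest located minimum, in free energy (low modes after Grimme, 1 M) at ωB97M-V/def2-TZVP//B3LYP-D3(BJ)/def2-SVP in the gas phase.

Now the end of the path. The step has a -63.4 kcal/mol reaction energy between the minima at the two ends of the path, in electronic energy at ωB97M-V/def2-TZVP//B3LYP-D3(BJ)/def2-SVP in the gas phase. It also has a -54.9 kcal/mol reaction energy between the minima at the two ends of the path, in electronic energy at B3LYP-D3(BJ)/def2-SVP in the gas phase.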